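`C[C:4]#[N+:3][O-:5].CC/[CH:1]=[CH:6]/C=O`

Before any number, what has to happen to the bonds? Two bonds form: C4-C1 is a new bond between the two molecules, and O5-C6 is a new bond as well. The partners are `C[C:4]#[N+:3][O-:5]` and `CC/[CH:1]=[CH:6]/C=O`, and the product is `CC[C@H:1]1[C:4](C)=[N:3][O:5][C@@H:6]1C=O`. In the drawn structures C4-N3 drops to a double bond and C1-C6 drops to a single bond. No bond breaks outright.

Reading the labels with care: C4 carries a methyl group and is joined to N3, which carries a formal positive charge; O5 is bonded to N3 and carries the formal negative charge. In the other molecule C1 bears the ethyl group and C6 bears the aldehyde group. The product holds a ring made of C1, C4, N3, O5 and C6, five atoms as drawn, with the ethyl group and the aldehyde group on neighbouring ring carbons.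

That leaves several things open, and the drawing settles none of them. Where on the path does the energy reach its top? How high is that top? Do the two new bonds close side by side, or one after the other? Is there any resting place between reactants and product?

To speak of how far a bond has come, a measure must be fixed: by bond order is meant the Wiberg bond order in the IAO basis, by charge the IAO charge. To speak of heights, a convention must be fixed too: energies are given in electronic energy at B3LYP-D3(BJ)/def2-SVP in the gas phase, unless something else is named, and a barrier is counted from the complex of the two partners.

Now walk from the reactant end. The thing to look at is the pair of gaps across which the two molecules face each other, carbon to carbon on one side and oxygen to carbon on the other. In the calculation, at 26% of the stretch of the path in which the bonds change the electronic energy at B3LYP-D3(BJ)/def2-SVP in the gas phase is 13.5 kcal/mol above the complex of the two partners, with C4-C1 at 2.20 Å (bond order 0.26), O5-C6 at 2.44 Å (0.14).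

Is the top close to this point? The computed path says that the transition state lies at 31% of the stretch of the path in which the bonds change. By the same measure, judged by how far the bond changes have come, the transition state is early.

How high is it there? The saddle point stands for a 13.8 kcal/mol barrier in electronic energy above the complex of the two partners at B3LYP-D3(BJ)/def2-SVP in the gas phase. A sceptic asks at once whether a second method on the same geometry tells another height; it yields a 17.2 kcal/mol barrier in electronic energy above the complex of the two partners at ωB97M-V/def2-TZVP//B3LYP-D3(BJ)/def2-SVP in the gas phase.

Beyond the top, what needs watching is again the two gaps, and also the sign of the energy against the starting complex. Further toward the product end, at 75% of the stretch of the path in which the bonds change the electronic energy at B3LYP-D3(BJ)/def2-SVP in the gas phase is 7.9 kcal/mol below the complex of the two partners, with C4-C1 at 1.59 Å (bond order 0.90), O5-C6 at 1.95 Å (0.61).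

Does the path pause anywhere between its ends? According to the calculation, the path runs in one stage.

One question remains, that of sequence. Each bond can be given a mark on the path: C4-C1 reaches half of its change at 40% of the stretch of the path in which the bonds change, and O5-C6 reaches half of its change at 60% of that stretch. As for the sequence itself, along the path C4-C1 changes before O5-C6.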